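At the reactant end of the path, before any bond has started to change, the molecule is a ketone with silicon on the carbon next to its carbonyl group, and the whole change reads `C[C@H:6]([C:3](C(F)(F)F)=[O:1])[Si:5](C)(C)C>>C/[CH:6]=[C:3](\C(F)(F)F)[O:1][Si:5](C)(C)C`. As drawn, from left to right, this step is a 1,3-shift of a silyl group from carbon to oxygen.

Take the left side atom by atom. C3 is the carbonyl carbon, double-bonded to O1, and it has two further neighbours: a trifluoromethyl group and C6. C6 is a stereocentre as drawn, and its four different substituents are C3, one hydrogen, one methyl group and Si5. Si5 carries three methyl groups besides C6, and these make it the silicon of a trimethylsilyl group. O1 has C3 as its sole neighbour at this end of the path. The four labelled atoms form one connected chain, running O1, C3, C6, Si5, with O1 and Si5 at its two ends. One molecule stands on each side of the arrow: nothing enters and nothing leaves.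

The right side is a silyl enol ether. Si5 is bonded there to O1 and has its three methyl groups, while O1 links it to C3. C3 bears the trifluoromethyl group and is double-bonded to C6, which bears one hydrogen and one methyl group. The stereocentre at C6 of the left side is gone, and the carbon-carbon double bond of the right side is drawn with defined stereochemistry.

Four bonds change between these two structures. Si5-O1 forms. Si5-C6 breaks. C6-C3 rises to a double bond. C3-O1 drops to a single bond. Silicon is thus bonded to carbon on the left and to oxygen on the right, and the double bond of the chain moves from the carbon-oxygen pair to the carbon-carbon pair. The hydrogen and the methyl group on C6, the trifluoromethyl group on C3 and the three methyl groups on Si5 stay on the same atoms in both structures.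

Energies are electronic, at B3LYP-D3(BJ)/def2-SVP in the gas phase, counted from the minimum at the reactant end of the path; how far a bond has come means the share made of its change in Wiberg bond order between the path's two ends. 33.1 kcal/mol up to the saddle point, -12.9 kcal/mol from end to end of the path. The saddle point in numbers: Si5-O1 2.05 Å (bond order 0.34) and Si5-C6 2.32 Å (bond order 0.32). The 56 steps of its class, computed alike, have a median of 54% for how far the two forming and breaking bonds have come at the saddle point, and eight of ten lie between 52% and 55%; here it is 52% on the mean: this step lies at the lower edge of that span, within a point of its end. Up to a reaction energy of -7.7 kcal/mol, their median, these steps make up the more downhill half, with saddle points at a median of 54%; the other half at 54%: within a point of each other: in this class the two halves do not part; this step is of the more downhill half. The 116 classes computed alike, cut in three by their median reaction energies: in the most downhill third (-107.7 kcal/mol to -31.9 kcal/mol) the classes' saddle points lie at a median of 27%, in the middle third at 40%, in the third at the uphill end (-6.0 kcal/mol to +37.8 kcal/mol) at 51%; this step's class, at -7.7 kcal/mol, is of the middle third; for related steps textbooks know this direction, the more downhill the earlier the saddle point, as the Hammond postulate. Eight of ten or more of the steps of this step's class keep within 2 points of its median; allow for as much on a next step of the class.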